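The bonds to read in `c1(C(N(c2c(N3CCN(CC3)c3cnccn3)cc(c[c:3]2)C2CC2)C[CH:4]=[CH2:1])=O)cnccc1>>[CH2:1]1[c:3]2cc(C3CC3)cc(c2N(C(=O)c2cccnc2)C[CH:4]1)N1CCN(CC1)c1cnccn1` are C1-C3 and C1-C4. C1-C3 forms, joining the radical carbon C3 of the benzene ring to C1, the terminal carbon of the allyl group. C1-C4 becomes a single bond, and in the product C4 carries the unpaired electron. No drawn bond breaks. In kind, the step is a closure of a six-membered ring by an aryl radical on an allyl group.

Now the neighbours, which I check on any substrate. C3 has a hydrogen-bearing ring carbon on one side and, on the other, the ring carbon holding the amide nitrogen. That nitrogen carries the allyl group by its methylene, and it also carries the carbonyl with the pyridine ring. The piperazine ring stands on the next ring carbon round from the nitrogen-bearing carbon, on the side away from C3. The cyclopropyl group stands two ring bonds from C3.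

How close do C1 and C3 come at the transition state, and what does C1-C4 look like there? The computation shows C1-C3 of length 2.34 Å at the saddle point and a C1-C4 distance of 1.34 Å at the transition state. Set beside that, the allyl double bond shows C1-C4 measuring 1.32 Å at the path's reactant end. The closed ring shows C1-C3 measuring 1.51 Å at the product end of the path and a C1-C4 distance of 1.49 Å in the path's last minimum.

On energy, the measure is gas-phase electronic energy, from the reactant-side minimum. Both geometries and energies rest on OrbMol v2, which is a neural network potential. What does a chemist pay for C3 to bond to C1? The ring closure faces a barrier of 4.9 kcal/mol. And where does the step finish? The closure comes out with a reaction energy of -39.1 kcal/mol, between the two end minima. The path was traced from one starting conformer. The potential stands in for ωB97M-V in def2-TZVPD.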